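`N#CC[N:4]=[N+:1]=[N-:7].C/[CH:6]=[CH:3]\C1CCC1`

We begin with the ring in which the bonds change: at the saddle point, N4, N1, N7, C3 and C6 form a ring of five atoms. Here is the step as drawn: `N#CC[N:4]=[N+:1]=[N-:7].C/[CH:6]=[CH:3]\C1CCC1>>C[C@H:6]1[N:4](CC#N)[N:1]=[N:7][C@H:3]1C1CCC1`. As drawn, from left to right, this step is a 1,3-dipolar cycloaddition of an azide to an alkene.

Let us read the structures. In `N#CC[N:4]=[N+:1]=[N-:7]`, N4 carries the cyanomethyl group, N1 is the central nitrogen, and N7 is the terminal one. In `C/[CH:6]=[CH:3]\C1CCC1`, C6 carries the methyl group and C3 carries the four-membered carbon ring. N4-C6 forms and N7-C3 forms, so two new bonds close the product ring. C6-C3 drops to a single bond, and N4-N1 drops to a single bond.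

We have the saddle point and the minima on both sides optimised at B3LYP-D3(BJ)/def2-SVP, and every other level is a single point on those structures. How high is the barrier at each level? How far does each value stand from the value at the geometry's own level?

On this board, the setting, unless another is named: electronic energy, B3LYP-D3(BJ)/def2-SVP, the gas phase, with a barrier measured from the separated molecules. The calculation gives a barrier of 11.0 kcal/mol in electronic energy above the separated molecules at B3LYP-D3(BJ)/def2-SVP in the gas phase as our first entry. The first single point carries a barrier of 18.2 kcal/mol in electronic energy above the separated molecules at B3LYP/6-31G(d)//B3LYP-D3(BJ)/def2-SVP in the gas phase. Beside it we write a barrier of 19.6 kcal/mol in electronic energy above the separated molecules at B3LYP/def2-SVP//B3LYP-D3(BJ)/def2-SVP in the gas phase. The third entry from a single point is a barrier of 20.0 kcal/mol in electronic energy above the separated molecules at M06-2X/def2-TZVP//B3LYP-D3(BJ)/def2-SVP in the gas phase. Then we have a barrier of 17.4 kcal/mol in electronic energy above the separated molecules at ωB97M-V/def2-TZVP//B3LYP-D3(BJ)/def2-SVP in the gas phase. The column closes with a barrier of 19.3 kcal/mol in electronic energy above the separated molecules at ωB97X-D/def2-TZVP//B3LYP-D3(BJ)/def2-SVP in the gas phase.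

Now we turn to the two ends of the step. A second column opens with a reaction energy of -33.2 kcal/mol in electronic energy between the separate, relaxed molecules of the two sides at B3LYP-D3(BJ)/def2-SVP in the gas phase. Under it goes a reaction energy of -25.9 kcal/mol in electronic energy between the separate, relaxed molecules of the two sides at B3LYP/6-31G(d)//B3LYP-D3(BJ)/def2-SVP in the gas phase. Then comes a reaction energy of -24.3 kcal/mol in electronic energy between the separate, relaxed molecules of the two sides at B3LYP/def2-SVP//B3LYP-D3(BJ)/def2-SVP in the gas phase. The next line holds a reaction energy of -33.2 kcal/mol in electronic energy between the separate, relaxed molecules of the two sides at M06-2X/def2-TZVP//B3LYP-D3(BJ)/def2-SVP in the gas phase. After that we write a reaction energy of -36.4 kcal/mol in electronic energy between the separate, relaxed molecules of the two sides at ωB97M-V/def2-TZVP//B3LYP-D3(BJ)/def2-SVP in the gas phase. The last line holds a reaction energy of -33.6 kcal/mol in electronic energy between the separate, relaxed molecules of the two sides at ωB97X-D/def2-TZVP//B3LYP-D3(BJ)/def2-SVP in the gas phase.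

Back to the barriers, each set against the level of the geometry, in the same order. To begin, from B3LYP-D3(BJ)/def2-SVP to B3LYP/6-31G(d)//B3LYP-D3(BJ)/def2-SVP the barrier, counted from the separated molecules, rises by 7.2 kcal/mol; both barriers are in electronic energy in the gas phase. Staying on the board, from B3LYP-D3(BJ)/def2-SVP to B3LYP/def2-SVP//B3LYP-D3(BJ)/def2-SVP the barrier, counted from the separated molecules, rises by 8.6 kcal/mol; both barriers are in electronic energy in the gas phase. Next, from B3LYP-D3(BJ)/def2-SVP to M06-2X/def2-TZVP//B3LYP-D3(BJ)/def2-SVP the barrier, counted from the separated molecules, rises by 9.0 kcal/mol; both barriers are in electronic energy in the gas phase. Then, from B3LYP-D3(BJ)/def2-SVP to ωB97M-V/def2-TZVP//B3LYP-D3(BJ)/def2-SVP the barrier, counted from the separated molecules, rises by 6.4 kcal/mol; both barriers are in electronic energy in the gas phase. Finally, from B3LYP-D3(BJ)/def2-SVP to ωB97X-D/def2-TZVP//B3LYP-D3(BJ)/def2-SVP the barrier, counted from the separated molecules, rises by 8.3 kcal/mol; both barriers are in electronic energy in the gas phase.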